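Reading this as someone who makes heterocycles, I look at the drawing before anything else: `c1ccc([C:3]#[N+:7][S-:1])cc1.FC(F)(F)C[C:8]#[CH:2]>>FC(F)(F)C[c:8]1[c:3](-c2ccccc2)[n:7][s:1][cH:2]1`. On the left, C3 carries a phenyl group and is tied to N7, which bears the formal plus charge, and N7 is tied to S1, which bears the formal minus charge. On the alkyne, C2 is the terminal carbon and holds one hydrogen, while C8 holds a methylene group that carries a trifluoromethyl group. C3-N7 and C8-C2 are both drawn as triple bonds. On the right, S1, C2, C8, C3 and N7 make up a five-membered ring, with the phenyl group still on C3 and the methylene group still on C8. Two bonds form: C3-C8 and S1-C2.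

The step drawn here, read from left to right, is a 1,3-dipolar cycloaddition of a nitrile sulfide to an alkyne.

The saddle point and the minima on both sides were optimised at B3LYP-D3(BJ)/def2-SVP, and each other level here is a single point on those geometries. How high is the barrier for this pair? And how far apart do the answers from the different levels lie? Energies are given in electronic energy at B3LYP-D3(BJ)/def2-SVP in the gas phase and a barrier is counted from the separated molecules, unless something else is named.

The calculation gives a barrier of 7.5 kcal/mol in electronic energy above the separated molecules at B3LYP-D3(BJ)/def2-SVP in the gas phase. I take the two levels that share a basis set next, and then the remaining one. The first single point brings a barrier of 11.8 kcal/mol in electronic energy above the separated molecules at M06-2X/6-311+G(d,p)//B3LYP-D3(BJ)/def2-SVP in the gas phase. The second brings a barrier of 12.1 kcal/mol in electronic energy above the separated molecules at ωB97X-D/6-311+G(d,p)//B3LYP-D3(BJ)/def2-SVP in the gas phase. The third brings a barrier of 8.8 kcal/mol in electronic energy above the separated molecules at PBE0-D3(BJ)/def2-TZVP//B3LYP-D3(BJ)/def2-SVP in the gas phase.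

Now the two ends of the step, the separate starting molecules against the ring product. What does each level say about them? The calculation starts with a reaction energy of -80.6 kcal/mol in electronic energy between the separate, relaxed molecules of the two sides at B3LYP-D3(BJ)/def2-SVP in the gas phase. Next in line stands a reaction energy of -78.8 kcal/mol in electronic energy between the separate, relaxed molecules of the two sides at M06-2X/6-311+G(d,p)//B3LYP-D3(BJ)/def2-SVP in the gas phase. After that comes a reaction energy of -82.7 kcal/mol in electronic energy between the separate, relaxed molecules of the two sides at ωB97X-D/6-311+G(d,p)//B3LYP-D3(BJ)/def2-SVP in the gas phase. The third single point yields a reaction energy of -89.0 kcal/mol in electronic energy between the separate, relaxed molecules of the two sides at PBE0-D3(BJ)/def2-TZVP//B3LYP-D3(BJ)/def2-SVP in the gas phase.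

Back to the barrier, and to the gap between each single point and the level of the geometry, taken in the same order as before. Set against B3LYP-D3(BJ)/def2-SVP, M06-2X/6-311+G(d,p)//B3LYP-D3(BJ)/def2-SVP raises the barrier, counted from the separated molecules, by 4.3 kcal/mol; both barriers are in electronic energy in the gas phase. Next, set against B3LYP-D3(BJ)/def2-SVP, ωB97X-D/6-311+G(d,p)//B3LYP-D3(BJ)/def2-SVP raises the barrier, counted from the separated molecules, by 4.6 kcal/mol; both barriers are in electronic energy in the gas phase. Finally, set against B3LYP-D3(BJ)/def2-SVP, PBE0-D3(BJ)/def2-TZVP//B3LYP-D3(BJ)/def2-SVP raises the barrier, counted from the separated molecules, by 1.3 kcal/mol; both barriers are in electronic energy in the gas phase.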